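What did the forecaster have to go on? Two reactants, `N[C:8](N)=[NH:1]` and `C[C:3](C)=[CH:5]C[CH3:7]`, one product, `C[C:3](C)([C:8](N)(N)[NH2:1])[CH:5]1C[CH2:7]1`, and the bonds that change between them. No geometry of the saddle point and no energy was on view.

What do the drawn structures demand? C8-C3 forms between the two molecules. C5-C7 forms and makes a three-membered ring in the product. C7-H7 breaks, and N1-H7 forms on the nitrogen that is drawn doubly bonded to C8 in the reactant. C8-N1 drops to a single bond, and C3-C5 drops to a single bond as well.

How high did the barrier look from the structures alone? The forecaster reasoned that nothing in the two reactants prepares them for this change. It thought that C8 and C3 would be an ill-suited pair electronically, and that the methyl groups on C3 and the amino groups on C8 would get in each other's way. The forecaster argued that H7 would have to leave an unactivated methyl group while a small ring closes. It expected the removal of H7 from C7 to be the costliest part, and it expected the geometry that serves all three new contacts to be awkward. The barrier should therefore be very high, in the forecaster's view.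

What should the saddle point look like? The forecaster reasoned that so demanding a rearrangement would have a transition state close to the product in character. It expected C7-H7 to be clearly stretched there, and it expected C8-C3 to be largely made. The forecaster concluded that the transition state would be late.

The RGD1 data set reports no path followed from this saddle point at a DFT level; it assigned the saddle point to this reaction with a trained classifier. The saddle point and the energies are the set's: electronic energies at B3LYP-D3/TZVP in the gas phase, each side as the set optimised it, each molecule on its own. Ours, at B3LYP-D3(BJ)/def2-SVP on the set's geometries, are the bond orders (Wiberg, IAO basis) and the IAO charges.

How are the reacting atoms arranged at the saddle point? They form a ring of six atoms: C8, N1, H7, C7, C5 and C3.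

How long is the new carbon-carbon contact between the two molecules? The optimised saddle point has C8-C3 measuring 2.40 Å at the transition state, with a bond order of 0.28 for C8-C3. On this distance, the forecast of 2.10 Å for C8-C3 is 0.30 Å shorter than the calculated value.

Where is the hydrogen? The same geometry shows C7-H7 measuring 1.93 Å and N1-H7 measuring 1.07 Å. For the bond that breaks: the forecast of 1.50 Å for C7-H7 is 0.43 Å shorter than the calculated value. The bond orders go with these lengths: the calculation assigns a bond order of 0.14 for C7-H7 and a bond order of 0.75 for N1-H7.

What of the ring closure? The third new bond appears as C5-C7 measuring 2.07 Å, and its bond order can be set beside that of the bond to nitrogen: the bond order of C5-C7 at the transition state, 0.43, is smaller than that of N1-H7, 0.75.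

How far has each bond come, as a share of its change between reactant and product? For the hydrogen, C7-H7 has made 86% of its change in bond order at the transition state, and N1-H7 has made 82% of its change in bond order. For the two carbon-carbon bonds, C5-C7 has made 43% of its change in bond order, and C8-C3 has made 30% of its change in bond order. Across the set, on average the four forming and breaking bonds stand at 60% of their change in bond order, and the spread among the four is expressed by a synchronicity of 0.74 at the transition state.

Where does that place the saddle point between the two sides? The blind forecast that the transition state would be late holds: this is a late transition state.

What does the product side cost or repay? The energies yield a reaction energy of 12.7 kcal/mol. The way back from the single product has a 62.3 kcal/mol reverse barrier above the product.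

And the forward climb? The calculation finds a barrier of 75.0 kcal/mol above the separate reactants. As to that height, the blind forecast of 78.0 kcal/mol for the barrier lies 3.0 kcal/mol over the calculated value.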